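`O=[S@@:2]1[CH2:8][CH:3]=[CH:9][C@H:7](C2CCC2)[O:5]1`

At the reactant end of the path stands a six-membered ring of S2, C8, C3, C9, C7 and O5, and the whole step is drawn as `O=[S@@:2]1[CH2:8][CH:3]=[CH:9][C@H:7](C2CCC2)[O:5]1>>O=[S:2]=[O:5].C1CC(/[CH:7]=[CH:9]\[CH:3]=[CH2:8])C1`. S2 carries an exocyclic oxygen and is bonded to the methylene carbon C8 and to O5. O5 in turn is joined to C7, the ring carbon that bears the cyclobutyl group and one hydrogen. Reading round the ring, C8 is joined to C3, C3 to C9 and C9 to C7, and C3-C9 is the one carbon-carbon double bond of the ring.

As drawn, from left to right, this step is a retro-hetero-Diels-Alder loss of sulfur dioxide from a sultine to a diene.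

Two bonds must break: C8-S2 and C7-O5. S2 thereby loses its link to carbon at C8, and O5 loses its link to carbon at C7. In the drawn products, C8-C3 rises to a double bond, C9-C7 rises to a double bond, O5-S2 rises to a double bond and C3-C9 drops to a single bond. The four carbons C8, C3, C9 and C7 make up the chain of the diene `[CH2:8]=[CH:3]/[CH:9]=[CH:7]\C1CCC1`, with the cyclobutyl group still on C7, and S2 leaves with both of its oxygens as sulfur dioxide, `O=S=O`.

Energies and bond orders lie outside what the drawing shows. What follows is electronic energy at B3LYP-D3(BJ)/def2-SVP in the gas phase wherever nothing else is named, with each barrier counted from the minimum at the reactant end of the path. The path computed for this step runs through the exo saddle point. By bond order is meant the Wiberg bond order in the IAO basis.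

What lengths and bond orders do C8-S2 and C7-O5 have partway up the climb? At 25% of the stretch of the path in which the bonds change the electronic energy at B3LYP-D3(BJ)/def2-SVP in the gas phase is 15.9 kcal/mol above the minimum at the reactant end of the path, with C8-S2 at 2.14 Å (bond order 0.63), C7-O5 at 1.72 Å (0.68).

Where does the transition state lie? The transition state comes at 46% of the stretch of the path in which the bonds change. Judged by how far the bond changes have come at the transition state, 58% on average (under 40% early, over 60% late), the transition state is central; the per cent of the stretch says where it lies on the way, which is another measure.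

How high does that saddle point stand? The climb to it comes out as a 22.2 kcal/mol barrier in electronic energy above the minimum at the reactant end of the path at B3LYP-D3(BJ)/def2-SVP in the gas phase, set beside a 29.2 kcal/mol barrier in electronic energy above the minimum at the reactant end of the path at ωB97M-V/def2-TZVP//B3LYP-D3(BJ)/def2-SVP in the gas phase. The path runs in one stage.

On the product side of the saddle point, what lengths and bond orders do C8-S2 and C7-O5 have? At 75% of the stretch of the path in which the bonds change the electronic energy at B3LYP-D3(BJ)/def2-SVP in the gas phase is 17.1 kcal/mol above the minimum at the reactant end of the path, with C8-S2 at 2.56 Å (bond order 0.19), C7-O5 at 2.36 Å (0.10). The point at 75% of that stretch is not the path's end: its energy stands 7.2 kcal/mol above the minimum at the product end of the path. For the whole step the calculation gives a reaction energy of 9.9 kcal/mol in electronic energy between the minima at the two ends of the path at B3LYP-D3(BJ)/def2-SVP in the gas phase.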